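What can be read off the drawing before any energy is known? The groups on the reacting atoms, and nothing beyond them: `c1ccc([N+:5](=[CH2:2])[O-:1])cc1.Cl[C:7]#[CH:3]>>Cl[C:7]1=[CH:3][CH2:2][N:5](c2ccccc2)[O:1]1`. N5 carries a phenyl group beside O1 and the methylene carbon C2, while the chlorine stands on C7 and a hydrogen on C3. As drawn, from left to right, this step is a 1,3-dipolar cycloaddition of a nitrone to an alkyne. C2-C3 and O1-C7 are the new bonds, and they close a five-membered ring.

What might one expect from these groups? The forecaster reasoned that delocalisation into the phenyl ring would stabilise the dipole and raise the barrier. The forecaster judged that a chlorine alone would leave the alkyne weakly activated. The forecaster expected the step to release energy. The ring and the weak nitrogen-oxygen single bond of the product should hold some of that back.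

How high is the barrier, then? A number needs a convention behind it: unless the sentence names something else, read every energy as electronic energy at ωB97M-V/def2-TZVP on geometries from B3LYP-D3(BJ)/def2-SVP in the gas phase and every barrier as measured from the separated molecules. The saddle point stands at a barrier of 9.4 kcal/mol in electronic energy above the separated molecules at ωB97M-V/def2-TZVP//B3LYP-D3(BJ)/def2-SVP in the gas phase. The blind forecast of 18.0 kcal/mol for the barrier in electronic energy above the separated molecules at ωB97M-V/def2-TZVP//B3LYP-D3(BJ)/def2-SVP in the gas phase proved 8.6 kcal/mol too high.

Is that figure the whole answer, though? Zero-point motion is the first thing it leaves out, and the climb then comes out as a barrier of 10.3 kcal/mol in electronic energy with zero-point energy above the separated molecules at ωB97M-V/def2-TZVP//B3LYP-D3(BJ)/def2-SVP in the gas phase. The next term to bring in is the heat that must be supplied to reach the saddle point at constant pressure, with vibrational, rotational and translational heat content and the pressure-volume term counted in. For this step the calculation reports a barrier of 9.7 kcal/mol in enthalpy above the separated molecules at ωB97M-V/def2-TZVP//B3LYP-D3(BJ)/def2-SVP in the gas phase.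

What happens once free energy is asked for? The harmonic treatment yields a barrier of 21.1 kcal/mol in free energy (harmonic, 1 atm) above the separated molecules at ωB97M-V/def2-TZVP//B3LYP-D3(BJ)/def2-SVP in the gas phase. Can the low modes be trusted in that treatment? Handling them after Grimme yields a barrier of 21.7 kcal/mol in free energy (low modes after Grimme, 1 atm) above the separated molecules at ωB97M-V/def2-TZVP//B3LYP-D3(BJ)/def2-SVP in the gas phase. The standard state must be named as well, and the harmonic count for it stands at a barrier of 19.2 kcal/mol in free energy (harmonic, 1 M) above the separated molecules at ωB97M-V/def2-TZVP//B3LYP-D3(BJ)/def2-SVP in the gas phase. With the low modes after Grimme, the same state carries a barrier of 19.8 kcal/mol in free energy (low modes after Grimme, 1 M) above the separated molecules at ωB97M-V/def2-TZVP//B3LYP-D3(BJ)/def2-SVP in the gas phase.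

One question remains open: counted from what? The two partners also form a complex at the reactant end of the path, and that minimum is a starting point of its own. From there the calculation places a barrier of 12.3 kcal/mol in electronic energy above the complex of the two partners at ωB97M-V/def2-TZVP//B3LYP-D3(BJ)/def2-SVP in the gas phase. The harmonic free-energy count from the same minimum stands at a barrier of 15.1 kcal/mol in free energy (harmonic, 1 M) above the complex of the two partners at ωB97M-V/def2-TZVP//B3LYP-D3(BJ)/def2-SVP in the gas phase. The count after Grimme stands at a barrier of 14.1 kcal/mol in free energy (low modes after Grimme, 1 M) above the complex of the two partners at ωB97M-V/def2-TZVP//B3LYP-D3(BJ)/def2-SVP in the gas phase.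

Where does the step lead? Concerning the energy of the whole step, the blind forecast of -40.0 kcal/mol for the reaction energy in electronic energy between the separate, relaxed molecules of the two sides at ωB97M-V/def2-TZVP//B3LYP-D3(BJ)/def2-SVP in the gas phase proved 19.0 kcal/mol too high. The path has a -56.1 kcal/mol reaction energy in electronic energy between the minima at the two ends of the path at ωB97M-V/def2-TZVP//B3LYP-D3(BJ)/def2-SVP in the gas phase. The same path shows a -54.2 kcal/mol reaction energy in electronic energy between the minima at the two ends of the path at B3LYP-D3(BJ)/def2-SVP in the gas phase. Its two sides show a -59.0 kcal/mol reaction energy in electronic energy between the separate, relaxed molecules of the two sides at ωB97M-V/def2-TZVP//B3LYP-D3(BJ)/def2-SVP in the gas phase.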